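Seeing the structures, the forecaster reasoned that the lactone would fall apart in a single concerted cycloreversion. The forecaster pictured six electrons moving around a closed ring. It thought of the step as the reverse of adding carbon dioxide to a diene.

What is drawn? The reactant `O=[C:5]1[O:8][CH2:2][CH:7]=[CH:6][C@H:4]1c1ccncc1` is a six-membered lactone that carries a pyridyl ring. C4 bears that pyridyl ring and is bonded to the carbonyl carbon C5. O8 joins C5 to the methylene carbon C2, and C6 and C7 share the double bond of the ring. The bonds C4-C5 and C2-O8 break, which gives carbon dioxide, `O=[C:5]=[O:8]`, and the diene `[CH2:2]=[CH:7]/[CH:6]=[CH:4]\c1ccncc1`. O8-C5 rises to a double bond, C4-C6 and C7-C2 each rise to a double bond, and C6-C7 drops to a single bond.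

Which of the two breaking bonds should stretch further? The forecaster reasoned that the two would be unequal. It reasoned that the character developing at C4 would spread into the pyridyl ring and the C6-C7 double bond, so C4-C5 should be the more advanced bond. The forecaster mistook C2-O8 for an ordinary ester bond at a plain methylene carbon with no such help, although C2 is in fact allylic too, and it expected that bond to stay shorter at the saddle point.

What should the climb cost? The forecaster reasoned that two bonds would have to weaken before the new pi system could form. It also expected the pyridyl ring on C4 to lower the barrier somewhat. The forecaster assumed that such a fragmentation would need vigorous heating.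

What should the saddle point look like? The forecaster reasoned that both bonds would be stretched beyond their equilibrium lengths, while the diene would not yet be conjugated. It concluded that the transition state would be central.

How high is the barrier? Barriers are counted from the reactant at its lowest located minimum; unless something else is named they are given in electronic energy, in the gas phase, at B3LYP-D3(BJ)/def2-TZVP//B3LYP-D3(BJ)/def2-SVP. For the whole step the calculation gives a -8.9 kcal/mol reaction energy in electronic energy between the separate, relaxed molecules of the two sides at B3LYP-D3(BJ)/def2-TZVP//B3LYP-D3(BJ)/def2-SVP in the gas phase. The climb to the saddle point comes out as a barrier of 38.6 kcal/mol in electronic energy above the reactant at its lowest located minimum at B3LYP-D3(BJ)/def2-TZVP//B3LYP-D3(BJ)/def2-SVP in the gas phase. The blind forecast of 38.0 kcal/mol for the barrier in electronic energy above the reactant at its lowest located minimum at B3LYP-D3(BJ)/def2-TZVP//B3LYP-D3(BJ)/def2-SVP in the gas phase lies 0.6 kcal/mol under the calculated value and counts as a hit.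

What lengths belong to the two breaking bonds? For the bond to the carbonyl carbon, the optimised structures have a C4-C5 distance of 1.54 Å at the reactant end of the path and a C4-C5 distance of 1.85 Å at the transition state. The forecast of 2.25 Å for C4-C5 is 0.40 Å longer than the calculated value.

The bond to the ring oxygen comes next, with a C2-O8 distance of 1.43 Å at the reactant end of the path and a C2-O8 distance of 2.12 Å at the transition state. On this bond, the forecast of 2.00 Å for C2-O8 is 0.12 Å shorter than the calculated value and counts as a hit.

That leaves the look of the saddle point. Charges are IAO charges and bond orders are Wiberg bond orders in the IAO basis, at B3LYP-D3(BJ)/def2-SVP. Within the carbon chain the calculation has a C4-C6 bond order of 1.28 at the transition state, a C7-C2 bond order of 1.46 and a C6-C7 bond order of 1.45. On the way to carbon dioxide stands an O8-C5 bond order of 1.55. The oxygen of the ring appears as O8 with a charge of -0.32 e at the reactant end of the path and O8 with a charge of -0.40 e at the transition state.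

How far have the two breaking bonds come? The saddle point holds a C4-C5 bond order of 0.54 and a C2-O8 bond order of 0.30. C4-C5 has covered 42% of the way to its product bond order, and C2-O8 has covered 68% of the way to its product bond order. On average the two breaking bonds stand at 55% of their change in bond order. At the transition state, C4-C5 is less advanced than C2-O8. The forecaster's guess that C4-C5 would be the more advanced bond, with C2-O8 staying shorter, does not hold. In the calculation the path runs in one stage, with a synchronicity of 0.76 at the transition state. The blind forecast that the transition state would be central holds: the transition state is central. With the geometries unchanged, a better level, ωB97M-V/def2-TZVP, gives this step a barrier of 47.4 kcal/mol and a reaction energy of -1.2 kcal/mol.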